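How far have the new bonds come at the transition state of this step, and how high is the climb to reach it?

Start with the drawing: `CC[N+:5](=[CH2:4])[O-:7].O=[N+]([O-])/[CH:8]=[CH:9]/C(F)(F)F>>CC[N:5]1[CH2:4][C@H:9](C(F)(F)F)[C@@H:8]([N+](=O)[O-])[O:7]1`. C8 carries the nitro group and C9 carries the trifluoromethyl group, and a double bond joins these two carbons. Each of them also keeps one hydrogen. C4 is a methylene end, doubly bonded to N5. N5 bears the ethyl group and a formal positive charge, and O7 sits on N5 with a formal negative charge. Partner A is `[CH2:4]=[N+:5]([O-:7])CC`, which bears C4, N5 and O7, and partner B is `O=[N+]([O-])/[CH:8]=[CH:9]/C(F)(F)F`, which bears C8 and C9.

The step drawn here, read from left to right, is a 1,3-dipolar cycloaddition of a nitrone to an alkene.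

Two bonds form, C4-C9 and O7-C8, and they close a five-membered ring that holds N5. In the same step C4-N5 drops to a single bond, and C9-C8 drops to a single bond.

What would a chemist make of this from the structures alone? The forecaster mistook C4 for the nucleophilic end of the dipole, which in a nitrone is the oxygen. It reasoned that the nitro group and the trifluoromethyl group would draw density away from C9. The forecaster expected C9 to be the most electrophilic site, and it concluded that C4 should pair with C9. From its mistaken premise about the dipole, the forecaster reasoned that the oxygen end would be the weaker nucleophile, and it judged that O7-C8 should lag behind C4-C9. The forecaster expected C4-C9 to be the shorter contact at the transition state and O7-C8 the longer one. The forecaster reasoned that a very activated alkene would keep the barrier down.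

Now to the transition state itself. The optimised structure has lengths of 2.05 Å for C4-C9 and 2.13 Å for O7-C8 at the transition state. For the carbon-carbon contact, the forecast of 2.15 Å for C4-C9 turned out 0.10 Å too long, which counts as a hit. The forecast of 2.45 Å for O7-C8 turned out 0.32 Å too long.

In what comes next, by bond order is meant the Wiberg bond order in the IAO basis, by charge the IAO charge, at B3LYP-D3(BJ)/def2-SVP. How far has each bond come? The saddle point has C4-C9 with a bond order of 0.46 at the transition state and O7-C8 with a bond order of 0.33. C4-C9 has covered 45% of the way to its product bond order, and O7-C8 has covered 28% of the way to its product bond order. The three other bonds on the path show C4-N5 with a bond order of 1.33, C9-C8 with a bond order of 1.41 and N5-O7 with a bond order of 1.28. Along the path O7-C8 lags behind C4-C9. On the sequence of the two new bonds, the blind forecast that C4-C9 would be further along than O7-C8 at the transition state holds: C4-C9 is further along than O7-C8 at the transition state. The path runs in one stage, and the saddle point is early.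

Which partner gives electrons? Partner A has given up 0.16 e of charge at the transition state, and partner B has taken up 0.16 e of charge at the transition state. The orbitals of the separate partners speak to the same question: the gap from the HOMO of partner B to the LUMO of partner A at B3LYP-D3(BJ)/def2-SVP, 8.0 eV, is larger than the gap from the HOMO of partner A to the LUMO of partner B at B3LYP-D3(BJ)/def2-SVP, 2.8 eV.

For the energies that come now, unless something else is named, an energy here is an electronic energy with zero-point energy at ωB97M-V/def2-TZVP on geometries from B3LYP-D3(BJ)/def2-SVP in the gas phase and a barrier is counted from the complex of the two partners. What does it cost to bend each partner into shape? The electronic distortion energy of partner A at B3LYP-D3(BJ)/def2-SVP in the gas phase, 12.9 kcal/mol, and that of partner B, 12.2 kcal/mol, are about the same. Once bent, the two meet with an electronic interaction energy of -30.4 kcal/mol between the two distorted partners at the transition state at B3LYP-D3(BJ)/def2-SVP in the gas phase.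

So how high is the climb? For the step itself the calculation gives an 11.6 kcal/mol barrier above the complex of the two partners, in electronic energy with zero-point energy at ωB97M-V/def2-TZVP//B3LYP-D3(BJ)/def2-SVP in the gas phase. The blind forecast of 9.0 kcal/mol for the barrier in electronic energy with zero-point energy above the complex of the two partners at ωB97M-V/def2-TZVP//B3LYP-D3(BJ)/def2-SVP in the gas phase turned out 2.6 kcal/mol too low. Beyond the saddle point comes the closed ring, with a reaction energy of -31.1 kcal/mol between the minima at the two ends of the path, in electronic energy with zero-point energy at ωB97M-V/def2-TZVP//B3LYP-D3(BJ)/def2-SVP in the gas phase.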